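Given `c1c(C(=O)O)ccc2c1n1c(c2C2CCCCC2)-c2ccccc2OC[C@@H]([N:5]2CCN(C)CC2)C1.Fc1ccc([CH2:3][Br:6])cc1>>c1([CH2:3][N+:5]2(CCN(CC2)C)[C@H]2Cn3c4cc(C(O)=O)ccc4c(c3-c3c(OC2)cccc3)C2CCCCC2)ccc(cc1)F.[Br-:6]`, the forecaster thought of the charges: two neutral partners would become an ammonium cation and a bromide anion. The step is a halide displacement at carbon by a tertiary amine. What can be read off the drawing? N5 is a ring nitrogen with three carbon neighbours. C3 is the methylene carbon of the fluorobenzyl bromide, and it carries Br6. N5-C3 forms and C3-Br6 breaks, and the drawn structures say no more than that.

How would a reader of structures alone go further? The forecaster reasoned that the separation of the charges would be paid for almost entirely by the attraction within the ion pair. It concluded that the transition state should be late. The ring on C3 should help, because it would stabilise a partial positive charge on that carbon. The forecaster judged that the inductive pull and the donation of the para fluorine would roughly cancel. The forecaster reasoned that the secondary carbon on N5 and the quaternary centre of the product would raise the barrier above that of a simple trialkylamine. The same cost should keep the forming bond somewhat longer. The large polarisable framework was thought to offset part of this by stabilising charge. The forecaster weighed these effects against one another and arrived at a single barrier. It expected C3-Br6 to be stretched well beyond its normal length at the saddle point. N5-C3 should remain clearly longer than in the product.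

Each of these claims needs a number behind it. The origin of both geometries and energies is OrbMol v2 (a neural network potential). For all that comes next, the zero is the two partners' complex, with gas-phase electronic energy, unless said otherwise.

How high is the transition state? The computation finds a 36.5 kcal/mol barrier. The blind forecast of 21.0 kcal/mol for the barrier lies 15.5 kcal/mol under the calculated value. The barrier belongs to a single initial conformer.

What has to be known next is the state of the two bonds. GFN2-xTB gave charges and Wiberg bond orders.

Take the new bond, and set two pictures side by side. The product shows N5-C3 measuring 1.55 Å at the product end of the path. The saddle point shows an N5-C3 bond order of 0.37 at the saddle and N5-C3 at 1.97 Å at the saddle. The forecast of 2.12 Å for N5-C3 is 0.15 Å longer than the calculated value.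

And the bond that breaks? The reactant side has C3-Br6 measuring 1.96 Å in the path's first minimum. The optimised saddle point shows a C3-Br6 bond order of 0.42 in the transition structure and C3-Br6 at 2.64 Å at the saddle point. The forecast of 2.52 Å for C3-Br6 is 0.12 Å shorter than the calculated value. The potential approximates ωB97M-V in def2-TZVPD.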